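Let us start with what is drawn. We have two dienes, `[CH2:7]=[CH:2][C:3](=[CH2:5])C` and `[CH2:7]=[CH:2][C:3](=[CH2:5])F`, and each meets the same aldehyde, `[CH2:6]=[C:4](Br)C=O`. In that aldehyde, C4 carries the bromine and the aldehyde group, and C6 is the methylene end. On the diene, C5 and C7 are the methylene ends, with C3 and C2 between them. Two bonds form, C7-C6 and C5-C4, and at the transition state the reacting atoms form a ring of six atoms, endo and with the aldehyde carbonyl s-cis to the reacting double bond beside it, in both members. The one change is the group on C3: methyl in one member, fluoro in the other. C3 takes part in neither new bond, but it is bonded to C5, one end of C5-C4.

From the structures the forecaster reasoned that methyl would be a mild donor. It expected this to raise the filled frontier orbital of the diene and the coefficient at C5. A fluorine on C3 should pull density away, and the forecaster judged its lone-pair donation to be weaker in net effect. That diene would then be a poorer partner for an electron-poor dienophile. The forecaster concluded that the methyl diene would have the lower barrier, and it guessed a figure for the gap.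

We need energies now: the level is ωB97M-V/def2-TZVP//B3LYP-D3(BJ)/def2-SVP in the gas phase and the energies are given in electronic energy, unless something else is named; a barrier is counted from the separated molecules. The blind forecast that the methyl member would have the lower barrier holds: the barrier in electronic energy above the separated molecules at ωB97M-V/def2-TZVP//B3LYP-D3(BJ)/def2-SVP in the gas phase for the methyl member, 15.1 kcal/mol, is lower than that for the fluoro member, 17.3 kcal/mol. The size of that gap: the blind forecast of 1.5 kcal/mol for the gap by which the methyl member would lie below the other, both barriers taken in electronic energy above the separated molecules at ωB97M-V/def2-TZVP//B3LYP-D3(BJ)/def2-SVP in the gas phase, came out 0.7 kcal/mol too small, which counts as a hit. In the calculation, the barrier in electronic energy above the separated molecules at ωB97M-V/def2-TZVP//B3LYP-D3(BJ)/def2-SVP in the gas phase of the fluoro member lies 2.2 kcal/mol above that of the methyl member.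

Now we look at each transition state, bond by bond. Bond orders are Wiberg bond orders in the IAO basis, at B3LYP-D3(BJ)/def2-SVP. For the methyl diene we write down the two distances: C5-C4 at the transition state of the methyl member, 2.70 Å, is longer than C7-C6, 2.00 Å, and at the transition state of the methyl member, C7-C6 is further along than C5-C4. Now the fluoro diene and its two bonds: C7-C6 at the transition state of the fluoro member, 1.99 Å, is shorter than C5-C4, 2.72 Å, and at the transition state of the fluoro member, C7-C6 is further along than C5-C4. As for the position along the path, the transition state is early in both members. Side by side, the two members are about the same in the C7-C6 distance, the C5-C4 distance, the share of its change in bond order that C7-C6 has made and the share of its change in bond order that C5-C4 has made, all at the transition state.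

Where does each step end? The methyl member comes to a reaction energy of -49.7 kcal/mol in electronic energy between the separate, relaxed molecules of the two sides at ωB97M-V/def2-TZVP//B3LYP-D3(BJ)/def2-SVP in the gas phase for the methyl member. The fluoro member comes to a reaction energy of -48.7 kcal/mol in electronic energy between the separate, relaxed molecules of the two sides at ωB97M-V/def2-TZVP//B3LYP-D3(BJ)/def2-SVP in the gas phase for the fluoro member. Before we put the pens down, one more pair of barriers: the barrier in electronic energy above the separated molecules at B3LYP-D3(BJ)/def2-SVP in the gas phase for the methyl member, 6.9 kcal/mol, is lower than that for the fluoro member, 9.5 kcal/mol.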